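`O=[C:1]1[O:9][C@@H:3]2[CH:8]=[CH:11][C@@:2]1(F)[CH:10]=[CH:4]2>>O=[C:1]=[O:9].F[c:2]1[cH:11][cH:8][cH:3][cH:4][cH:10]1`

`C[Si](C)(C)[C:10]1=[CH:4][C@@H:3]2[O:9][C:1](=O)[C@@:2]1(F)[CH:11]=[CH:8]2>>O=[C:1]=[O:9].C[Si](C)(C)[c:10]1[c:2](F)[cH:11][cH:8][cH:3][cH:4]1`

One class holds both reactions shown: taken from left to right as drawn, either one is a retro-Diels-Alder loss of carbon dioxide from the bicyclic adduct of a 2-pyrone and an alkyne.

The hydrogen member and the trimethylsilyl member share one skeleton on the left-hand side: a single bicyclic molecule with the bridgehead atoms C2, which carries fluorine, and C3, linked by three bridges, namely the carbonyl carbon C1 with O9, C11 with C8, and C10 with C4. The right-hand side of each holds two molecules: carbon dioxide, built from C1, O9 and the carbonyl oxygen, and a benzene ring of C2, C11, C8, C3, C4 and C10, with fluorine on C2. Two bonds break, C2-C1 and C3-O9, and no pair of atoms unbonded on the left-hand side is bonded on the right-hand side. O9-C1 rises to a double bond. C2-C11, C2-C10, C8-C3 and C3-C4, single on the left-hand side, gain double-bond character in the ring, and C11-C8 and C10-C4, drawn double on the left-hand side, are bonds of that ring on the right-hand side. The one group changed stands on C10: hydrogen in the hydrogen member, trimethylsilyl in the trimethylsilyl member. On the left-hand side C10 is an alkene carbon bonded to C2, so the group sits next to an atom whose bond breaks, and C10 lies two bonds from C3. On the right-hand side C10 is the ring carbon beside C2.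

The reaction energies compared come from the single level B3LYP-D3(BJ)/def2-SVP, for the gas phase; structures are not part of the comparison: reactants and products are those of B3LYP-D3(BJ)/def2-SVP, and so are the harmonic frequencies; two reaction energies within 1.0 kcal/mol of each other are too close to call; otherwise the more negative one is named as the lower; right-hand side less left-hand side, taken between the separate, relaxed molecules of the two sides: that is either member's reaction energy; each free energy is that of ideal gases at 1 atm and 298.15 K; where one molecule becomes two, vibration is traded for the free motion of a further molecule, and the entropy so gained puts the reaction energy in free energy below the electronic one.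

In electronic energy the reaction energy of the hydrogen member is -53.5 kcal/mol and that of the trimethylsilyl member -49.0 kcal/mol: a difference of 4.5 kcal/mol, and the hydrogen member lies lower.

The hydrogen member's reaction energy in free energy amounts to -66.2 kcal/mol, the trimethylsilyl member's to -62.1 kcal/mol, so that the hydrogen member lies 4.1 kcal/mol lower.

The trimethylsilyl member's reaction energy less the hydrogen member's equals the energy of an exchange on paper, in which the trimethylsilyl member's reaction runs forwards and the hydrogen member's backwards.

As the kind of energy changes, the hydrogen member's reaction energy shifts by -12.7 kcal/mol, the trimethylsilyl member's by -13.1 kcal/mol; the difference reads +4.5 kcal/mol in electronic energy and +4.1 kcal/mol in free energy and so changes by 0.4 kcal/mol.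

The count for this class covers 326 pairs built from 245 reactions: the median sizes are 13.4 kcal/mol for the shift of a reaction energy and 0.4 kcal/mol for the change of a difference; in eight pairs out of ten the change stays at 0.8 kcal/mol or less; a lower member can be named in electronic energy in 247 pairs: in free energy the same member is lower in 213, the other in none, and the call is too close in 34; this pair was itself counted.

If a further pair from the class is to be judged, no correction is applied: the difference in electronic energy is taken over in free energy, and eight times out of ten that misses by 0.8 kcal/mol or less; of the 247 ranked pairs the ranking survives in 213; one reaction energy alone shifts by 13.4 kcal/mol in the median, at least double the 0.4 kcal/mol of a difference; the counts compare one setting with the other and give no verdict on the harmonic treatment.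

For this pair the rule is off by 0.4 kcal/mol, a miss within the 0.8 kcal/mol that covers eight pairs in ten; the ranking is the same both times: the hydrogen member lies lower in electronic energy and in free energy.

How often such an estimate holds was counted on some computed cases of the class; for further cases it may hold less often.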